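`c1ccc([CH:6]=[N+:8]=[N-:5])cc1.CS[CH:9]=[CH2:4]`

Look at the ring of five atoms in which the bonds change, C6, N8, N5, C9 and C4, in the reaction as drawn: `c1ccc([CH:6]=[N+:8]=[N-:5])cc1.CS[CH:9]=[CH2:4]>>CS[C@H:9]1[N:5]=[N:8][C@H:6](c2ccccc2)[CH2:4]1`.

As drawn, from left to right, this step is a 1,3-dipolar cycloaddition of a diazo compound to an alkene.

What are you looking at on the left? Two molecules. One is phenyldiazomethane: C6 carries a phenyl group and one hydrogen, and its chain continues through N8, with the formal plus charge, to the terminal N5, with the formal minus charge. The other is methyl vinyl sulfide: a carbon-carbon double bond between C9, which carries the methylthio group, and C4, an unsubstituted methylene end. And on the right? One molecule, a ring of five atoms with two adjacent nitrogens, carrying both substituents. Which bonds are new? C6-C4 forms, joining the diazo carbon to the methylene end, and N5-C9 forms, joining the terminal nitrogen to the carbon that bears sulfur. Which bonds lose their double character? C6-N8 drops to a single bond, and C4-C9 drops to a single bond. What becomes of the formal charges on N8 and N5? The product is drawn with none. C6 and C9 are drawn as stereocentres on the product side.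

Everything here is at B3LYP-D3(BJ)/def2-SVP in the gas phase, the geometries and harmonic frequencies too; throughout this class two molecules become one; both reaction energies are taken between the separate, relaxed molecules of the two sides, the reactant side's energy being taken off the product side's; 298.15 K, every species an ideal gas at 1 atm. This step has an electronic reaction energy of -29.4 kcal/mol; in free energy it stands at -11.5 kcal/mol: a correction of +17.9 kcal/mol. Two molecules end as one, so free motion has turned into vibration: the entropy term alone comes to +14.4 kcal/mol; the remaining +3.5 kcal/mol of the correction comes from zero-point energy and thermal enthalpy. Whatever the class, over 22,021 computed steps in which two molecules become one, the largest with 28 non-hydrogen atoms, +18.1 kcal/mol is the median correction, and from +16.1 kcal/mol to +19.7 kcal/mol lie four in five; so a step of no known class is estimated by its electronic reaction energy plus 18.1 kcal/mol, with 2.0 kcal/mol as the margin. The margin is too narrow for some kinds of joining, though, whose correction is only about 15 kcal/mol. Counting this class alone, 719 steps give a median correction of +18.4 kcal/mol, four in five between +17.2 kcal/mol and +19.5 kcal/mol; this step lies inside that range. On a further step of the class the estimate of the reaction energy in free energy is its electronic reaction energy plus 18.4 kcal/mol, give or take 1.2 kcal/mol, as far as that range reaches from the median; neither margin says how accurate a reaction energy is at this level: each measures the spread of the correction. For this step the coarser estimate is -11.3 kcal/mol, the computed value -11.5 kcal/mol: 0.2 kcal/mol away, inside the coarser rule's margin of 2.0 kcal/mol. The class's rule yields -29.4 kcal/mol plus 18.4 kcal/mol, that is -11.0 kcal/mol, and leaves 0.5 kcal/mol to the computed -11.5 kcal/mol: inside the class's margin of 1.2 kcal/mol; on this step the rule by the count of molecules is the closer of the two. For steps of this kind the more reliable ωB97M-V/def2-TZVP puts the electronic reaction energy about 6 kcal/mol lower than B3LYP-D3(BJ)/def2-SVP does, which would make it about -35 kcal/mol for this step.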